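`FC(F)(F)Oc1c[n:3][c:9]([N:2]=[N+:4]=[N-:7])cn1`

Notes to self, straight from the drawing: an azide group sits on C9 of a six-membered ring with two ring nitrogens, and the ring nitrogen N3 stands right next to C9, while a trifluoromethoxy group sits on the ring carbon para to C9: `FC(F)(F)Oc1c[n:3][c:9]([N:2]=[N+:4]=[N-:7])cn1>>FC(F)(F)Oc1c[n:3]2[n:7][n:4][n:2][c:9]2cn1`.

The step drawn here, read from left to right, is an azide-tetrazole ring closure.

On the left is a single molecule with an open azide chain: N2 is the nitrogen attached to C9, N4 is the middle one and N7 is the free end. The drawing puts a formal plus charge on N4 and a formal minus charge on N7, while N3 carries no formal charge and no substituent. On the right is a single fused bicyclic molecule, with no formal charges anywhere in the drawing. A new five-membered ring made of N3, N7, N4, N2 and C9 appears there, four nitrogens and one carbon, and it shares N3 and C9 with the six-membered ring. The new bond is N3-N7: the free end of the azide chain closes onto the ring nitrogen. No drawn bond is gone. C9-N2, a single bond on the left, gains double-bond character on the right. N4-N7, drawn as a double bond on the left, is drawn as a ring bond on the right.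

Both reaction energies are differences between the reactant and the product, each at its lowest located minimum, product side less reactant side; energies, geometries and harmonic frequencies alike come from B3LYP-D3(BJ)/def2-SVP, gas phase; throughout this class one molecule becomes another; each species counts as an ideal gas at 1 atm, 298.15 K. For this step the calculation gives a reaction energy of 6.0 kcal/mol in electronic energy and of 7.4 kcal/mol in free energy: its correction is +1.4 kcal/mol. By itself the entropy term is +1.2 kcal/mol: no molecule is gained or lost, so little free motion is traded for vibration or back; the rest of the correction, +0.2 kcal/mol, is zero-point energy and thermal enthalpy. Class aside, over 14,077 computed steps in which one molecule becomes another, none larger than 26 non-hydrogen atoms, the correction has a median of 0.0 kcal/mol, and four in five lie between -1.7 kcal/mol and +2.8 kcal/mol; where no class is known, nothing is added to the electronic reaction energy; keep a margin of 2.8 kcal/mol. Narrowed to this class (401 counted steps) the median correction is +2.2 kcal/mol and four in five fall between +1.9 kcal/mol and +2.7 kcal/mol; this step lies under that range. With the class known, add 2.2 kcal/mol to a further step's electronic reaction energy to get the one in free energy, with a margin of 0.5 kcal/mol, that range's farthest reach from its median; the margins told here describe the correction's spread, not the reaction energy's accuracy. Here the rule by the count of molecules leaves 6.0 kcal/mol as it stands, and the calculation gives 7.4 kcal/mol: a gap of 1.4 kcal/mol, inside that rule's margin of 2.8 kcal/mol. By the class's median, 6.0 kcal/mol plus 2.2 kcal/mol, the estimate for this step is 8.2 kcal/mol: a gap of 0.8 kcal/mol to the computed 7.4 kcal/mol, outside the class's margin of 0.5 kcal/mol; of the two the class's rule lands nearer.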